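In `C[c:9]1[cH:3][cH:5]c(=O)o[cH:2]1`, C2 carries the ring oxygen and is joined to C9, which bears the methyl group, and C5 stands between C3 and the carbonyl carbon. In `c1ccc([C:7]#[CH:4])nc1`, C4 is the terminal alkyne carbon with its hydrogen, and C7 carries the pyridine ring. Drawn in full, the step is `C[c:9]1[cH:3][cH:5]c(=O)o[cH:2]1.c1ccc([C:7]#[CH:4])nc1>>C[C:9]1=[CH:3][C@H:5]2C(=O)O[C@@H:2]1[CH:4]=[C:7]2c1ccccn1`. As drawn, from left to right, this step is a Diels-Alder reaction of a 2-pyrone with an alkyne. Two bonds form, C5-C7 and C2-C4. In the drawn product C3-C9 rises to a double bond, C5-C3 and C9-C2 each drop to a single bond, and C4-C7 drops from a triple to a double bond.

From these structures alone, the forecaster reasoned that the carbonyl group would withdraw electron density and deactivate the diene somewhat. It judged that the pyridine ring would leave the alkyne modestly electron poor. The forecaster concluded that the polarity match would be imperfect, and that the lost stabilization of the pyrone ring would add to the barrier. A barrier on the high side should result. The forecaster reasoned that the pyridine ring would hinder C7 and stabilize a developing negative charge there. It thought that C2 would be the more electrophilic diene terminus and that C4 would be the unhindered alkyne carbon. Bonding should therefore develop first at C2-C4, and C5-C7 should close as the second partial bond. The forecaster assumed that both bonds would form in a single kinetic event, so the path should have one stage. It pictured the forming bonds roughly midway at the transition state, and that should place this point in the central region.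

Energies are given in electronic energy at B3LYP-D3(BJ)/def2-SVP in the gas phase, unless something else is named, and a barrier is counted from the complex of the two partners. By bond order is meant the Wiberg bond order in the IAO basis.

The atoms to watch along the path are C5 with C7 and C2 with C4: at 4% of the stretch of the path in which the bonds change the electronic energy at B3LYP-D3(BJ)/def2-SVP in the gas phase is 15.7 kcal/mol above the complex of the two partners, with C5-C7 at 2.82 Å (bond order 0.04), C2-C4 at 2.44 Å (0.09).

Where does the transition state lie? The transition state comes at 32% of the stretch of the path in which the bonds change. The blind forecast that the transition state would be central does not hold: judged by how far the bond changes have come at the transition state, 33% on average (under 40% early, over 60% late), the transition state is early; the per cent of the stretch says where it lies on the way, which is another measure.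

How high is the barrier? The calculation gives a 29.4 kcal/mol barrier in electronic energy above the complex of the two partners at ωB97M-V/def2-TZVP//B3LYP-D3(BJ)/def2-SVP in the gas phase. Beside it stands a 26.0 kcal/mol barrier in electronic energy above the complex of the two partners at B3LYP-D3(BJ)/def2-SVP in the gas phase. The blind forecast of 27.0 kcal/mol for the barrier in electronic energy above the complex of the two partners at B3LYP-D3(BJ)/def2-SVP in the gas phase was 1.0 kcal/mol too high, which counts as a hit.

Do C2-C4 and C5-C7 change together or one after the other? The blind forecast that C2-C4 would change before C5-C7 along the path holds: along the path C5-C7 lags behind C2-C4. C2-C4 is half changed at 34% of the stretch of the path in which the bonds change, and C5-C7 is half changed at 62% of that stretch. As for the form of the path, the blind forecast that the path would run in one stage holds: along the path the bonds change in one stage.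

Once more for C2-C4 and C5-C7, at 48% of the stretch of the path in which the bonds change the electronic energy at B3LYP-D3(BJ)/def2-SVP in the gas phase is 20.9 kcal/mol above the complex of the two partners, with C5-C7 at 2.46 Å (bond order 0.34), C2-C4 at 1.72 Å (0.76).

The point at 48% of that stretch is not the path's end: its energy stands 52.9 kcal/mol above the minimum at the product end of the path. The step has a reaction energy of -32.0 kcal/mol in electronic energy between the minima at the two ends of the path at B3LYP-D3(BJ)/def2-SVP in the gas phase.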